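`c1coc([C:6]#[N+:8][N-:5][CH:1]=[CH2:3])n1`

Which bonds have to be made and broken here, C6-C3 among them, in `c1coc([C:6]#[N+:8][N-:5][CH:1]=[CH2:3])n1>>c1coc([C:6]2=[N:8][N:5]=[CH:1][CH2:3]2)n1`? The step drawn here, read from left to right, is a 1,5-electrocyclisation of an N-vinyl nitrile imine.

C6-C3 is the one new bond, and it joins the two ends of an open chain. Is any bond lost outright? No: the drawing has no bond that comes apart. What you do see is a change in the multiple bonds. C1-C3 drops to a single bond. N5-C1 rises to a double bond. C6-N8 is a triple bond on the left and a double bond on the right.

Now look at the left-hand molecule. It is a chain of C6, N8, N5, C1 and C3 in a row, with a formal plus charge on N8 and a formal minus charge on N5. What sits at the ends? C3 is a methylene end with two hydrogens, and its neighbour C1 carries one hydrogen. C6 carries an oxazole ring, attached through the ring carbon that lies between the oxygen and the nitrogen. And the right-hand molecule? It has no formal charges. It is a five-membered ring of three carbons and two adjacent nitrogens, with the methylene carbon C3 between C1 and C6.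

All energies are electronic energies in the gas phase; the two levels differ in how the energy is computed, not in the structures: the geometries are those of B3LYP-D3(BJ)/def2-SVP; by reaction energy is meant the difference between the reactant and the product, each at its lowest located minimum. At B3LYP/def2-SVP this step's reaction energy is -39.7 kcal/mol; at B3LYP-D3(BJ)/def2-SVP it is -41.2 kcal/mol; that is a shift of -1.5 kcal/mol. Within the class, over 133 counted steps, the shift has a median of -1.5 kcal/mol, eight of ten from -2.1 kcal/mol to -0.7 kcal/mol; this step, one of those counted, lies inside that span. Given a further step of the class, the reaction energy at B3LYP-D3(BJ)/def2-SVP is estimated as the one at B3LYP/def2-SVP less 1.5 kcal/mol; 0.8 kcal/mol is the margin, as far as that span reaches from the median; that margin is on the change of level alone. On this step -39.7 kcal/mol less 1.5 kcal/mol gives -41.2 kcal/mol, which is the value computed at B3LYP-D3(BJ)/def2-SVP to the tenth. This step's reaction energy is better taken from ωB97M-V/def2-TZVP, which on the same geometries gives -53.6 kcal/mol.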